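How high is the barrier in `O1[C@H]([CH2:6]OC21CCCCC2)c1n(nc(c1)-c1cscc1)C.[O:4][N:1]1C(c2c(C1=O)cccc2)=O>>c1cc(-c2nn(c([C@@H]3OC4(O[CH:6]3)CCCCC4)c2)C)cs1.[N:1]1([OH:4])C(c2c(C1=O)cccc2)=O`, where the phthalimide oxyl meets the substrate, and what do C6-H6 and H6-O4 look like at the saddle point?

The forecaster reasoned that the ring oxygen beside C6 should overlap the developing radical centre with its lone pair and weaken C6-H6 relative to an ordinary alkane. The forecaster was shown the structures, the bonds that change, the method and the questions, but no number. It thought the five-membered ring would hold that lone pair reasonably well aligned, though ring constraints should limit the overlap. It expected an inductive pull from the neighbouring acetal oxygens and the pyrazole-bearing carbon to count mildly against an electrophilic oxyl radical, while polar stabilisation from the ether oxygen should help the transition state.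

It judged the new oxygen-hydrogen bond to be somewhat weaker than the carbon-hydrogen bond lost here, so it expected the step to be uphill. It reasoned from the intrinsic barrier expected for oxyl abstraction at an ether position, and it expected contacts between the polar imide and the heteroaromatic substrate in the gas phase to add to the height.

Since the step should be uphill, the forecaster expected a slightly late transition state with the breaking bond well stretched. It also reasoned that an oxygen-hydrogen bond would be intrinsically shorter than a carbon-hydrogen bond, so the forming distance should lie below the breaking one.

Now we can lay the calculation beside that reasoning, one item at a time.

The drawing shows a hydrogen atom transfer to the phthalimide N-oxyl radical.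

Geometries and energies were taken from OrbMol v2, a neural network potential. The potential imitates ωB97M-V/def2-TZVPD. A small network taught on like steps at the potential's target DFT level adjusted the electronic energies and left the geometries unchanged.

Barriers count from the complex of both partners, in gas-phase electronic energy.

Your first question was the height. For this transfer the computation yields a barrier that comes to 23.9 kcal/mol. The blind guess of 17.0 kcal/mol for the barrier lay 6.9 kcal/mol too low. The start is one located arrangement of the partners, in one conformer, which need not be the lowest.

Now your second question, the lengths. Around O4, the computed structures show N1-O4 at 1.25 Å in the path's first minimum, N1-O4 at 1.32 Å at the saddle point and N1-O4 at 1.37 Å at the path's product end.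

On the carbon side, the computation finds C6-H6 at 1.09 Å at the path's reactant end and C6-H6 at 1.33 Å at the transition state. The forecast of 1.32 Å for C6-H6 came out 0.01 Å too short.

On the oxygen side, the optimised geometries have H6-O4 at 0.98 Å at the path's product end and H6-O4 at 1.23 Å at the saddle. The guess of 1.20 Å for H6-O4 ended up 0.03 Å too short. Zero-point energy is left out of the electronic energies, and a hydrogen moves in this step.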